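Two methylene groups flank the sulfonyl sulfur in the five-membered ring of the reactant, and a para-methylphenyl group stands on one alkene carbon of that ring: `Cc1ccc([C:8]2=[CH:4][CH2:5][S:7](=O)(=O)[CH2:9]2)cc1>>Cc1ccc([C:8]([CH:4]=[CH2:5])=[CH2:9])cc1.O=[S:7]=O`. S7 is bonded to C5 and to C9, and both of these carbon-sulfur bonds break, which frees the sulfur with its two oxygens as sulfur dioxide. C8 carries the aryl group and is joined to C4 by the double bond of the ring. In the open-chain product C5-C4 rises to a double bond, C8-C9 rises to a double bond, and C4-C8 drops to a single bond. As drawn, from left to right, this step is a cheletropic loss of sulfur dioxide from a 3-sulfolene to a diene.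

How high does the saddle point of this step stand above the reactant? And how far does that figure move when the kind of energy changes, when other methods are applied to the same structures, and when a continuum medium enters? The level is ωB97M-V/def2-TZVP//B3LYP-D3(BJ)/def2-SVP in the gas phase and the energies are given in electronic energy, unless something else is named; a barrier is counted from the reactant at its lowest located minimum.

On that footing the calculation finds a barrier of 33.8 kcal/mol in electronic energy above the reactant at its lowest located minimum at ωB97M-V/def2-TZVP//B3LYP-D3(BJ)/def2-SVP in the gas phase. With the zero-point term included, the step has a barrier of 31.9 kcal/mol in electronic energy with zero-point energy above the reactant at its lowest located minimum at ωB97M-V/def2-TZVP//B3LYP-D3(BJ)/def2-SVP in the gas phase. The enthalpy of activation is the difference in enthalpy between the saddle point and the reactant minimum. For this step that quantity is a barrier of 32.2 kcal/mol in enthalpy above the reactant at its lowest located minimum at ωB97M-V/def2-TZVP//B3LYP-D3(BJ)/def2-SVP in the gas phase. The harmonic treatment of free energy yields a barrier of 30.9 kcal/mol in free energy (harmonic, 1 atm) above the reactant at its lowest located minimum at ωB97M-V/def2-TZVP//B3LYP-D3(BJ)/def2-SVP in the gas phase, and the other standard state yields a barrier of 30.9 kcal/mol in free energy (harmonic, 1 M) above the reactant at its lowest located minimum at ωB97M-V/def2-TZVP//B3LYP-D3(BJ)/def2-SVP in the gas phase. With the low modes treated after Grimme, the step shows a barrier of 31.3 kcal/mol in free energy (low modes after Grimme, 1 atm) above the reactant at its lowest located minimum at ωB97M-V/def2-TZVP//B3LYP-D3(BJ)/def2-SVP in the gas phase, and the other standard state shows a barrier of 31.3 kcal/mol in free energy (low modes after Grimme, 1 M) above the reactant at its lowest located minimum at ωB97M-V/def2-TZVP//B3LYP-D3(BJ)/def2-SVP in the gas phase.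

The same walk through the kinds of energy can be made at the method that produced the geometries. Beginning with the zero-point term, going from electronic energy to electronic energy with zero-point energy at B3LYP-D3(BJ)/def2-SVP in the gas phase lowers the barrier, counted from the reactant at its lowest located minimum, by 1.9 kcal/mol. For the enthalpy, going from electronic energy to enthalpy at B3LYP-D3(BJ)/def2-SVP in the gas phase lowers the barrier, counted from the reactant at its lowest located minimum, by 1.6 kcal/mol. Then, going from electronic energy to free energy (harmonic, 1 atm) at B3LYP-D3(BJ)/def2-SVP in the gas phase lowers the barrier, counted from the reactant at its lowest located minimum, by 2.9 kcal/mol. With the treatment of low modes, going from electronic energy to free energy (low modes after Grimme, 1 atm) at B3LYP-D3(BJ)/def2-SVP in the gas phase lowers the barrier, counted from the reactant at its lowest located minimum, by 2.5 kcal/mol.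

Now the structures stay fixed and only the method for the electronic energy changes. Keeping the structures of the saddle point and of the minima on both sides as B3LYP-D3(BJ)/def2-SVP gave them, the barrier in electronic energy above the reactant at its lowest located minimum in the gas phase is 20.1 kcal/mol at B3LYP-D3(BJ)/def2-SVP, 22.8 kcal/mol at B3LYP/6-31G(d), 28.2 kcal/mol at M06-2X/6-311+G(d,p), 32.0 kcal/mol at M06-2X/def2-TZVP and 33.8 kcal/mol at ωB97M-V/def2-TZVP. Taken one at a time against the method of the geometries, in electronic energy in the gas phase, the change from B3LYP-D3(BJ)/def2-SVP to B3LYP/6-31G(d)//B3LYP-D3(BJ)/def2-SVP raises the barrier, counted from the reactant at its lowest located minimum, by 2.7 kcal/mol. Next, in electronic energy in the gas phase, the change from B3LYP-D3(BJ)/def2-SVP to M06-2X/6-311+G(d,p)//B3LYP-D3(BJ)/def2-SVP raises the barrier, counted from the reactant at its lowest located minimum, by 8.1 kcal/mol. Finally, in electronic energy in the gas phase, the change from B3LYP-D3(BJ)/def2-SVP to M06-2X/def2-TZVP//B3LYP-D3(BJ)/def2-SVP raises the barrier, counted from the reactant at its lowest located minimum, by 11.9 kcal/mol.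

The continuum media come last. With the first model, going from the gas phase to a conductor-like polarizable continuum model of acetonitrile at B3LYP-D3(BJ)/def2-SVP, in electronic energy, raises the barrier, counted from the reactant at its lowest located minimum, by 1.2 kcal/mol. With the second, going from the gas phase to the SMD (solvation model based on density) continuum model of acetonitrile at B3LYP-D3(BJ)/def2-SVP, in electronic energy, raises the barrier, counted from the reactant at its lowest located minimum, by 1.4 kcal/mol. Turning to the other medium, going from the gas phase to a conductor-like polarizable continuum model of toluene at B3LYP-D3(BJ)/def2-SVP, in electronic energy, moves the barrier, counted from the reactant at its lowest located minimum, by 0.8 kcal/mol, which counts as about the same. In its second model, going from the gas phase to the SMD (solvation model based on density) continuum model of toluene at B3LYP-D3(BJ)/def2-SVP, in electronic energy, moves the barrier, counted from the reactant at its lowest located minimum, by 0.9 kcal/mol, which counts as about the same.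

The step ends with a 14.7 kcal/mol reaction energy in electronic energy between the minima at the two ends of the path at ωB97M-V/def2-TZVP//B3LYP-D3(BJ)/def2-SVP in the gas phase. Beside it stands a 1.6 kcal/mol reaction energy in electronic energy between the minima at the two ends of the path at B3LYP-D3(BJ)/def2-SVP in the gas phase.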